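What happens in `Br[c:6]1[n:4][n:3][cH:9][n:8][n:11]1.CO[C:1]#[CH:2]>>CO[C:1]1=[CH:2][C@@H:9]2[N:3]=[N:4][C@@:6]1(Br)[N:11]=[N:8]2`, and what does the calculation give for its barrier?

Two bonds have to be made, C6-C1 and C9-C2, and no bond has to be broken outright. The step drawn here, read from left to right, is a Diels-Alder reaction of an azine with an alkyne. The azine is a six-membered ring of four nitrogens and two carbons, running C6, N4, N3, C9, N8, N11, with its nitrogens in two adjacent pairs. C6 carries bromine, C9 carries hydrogen, and these two carbons stand opposite each other in the ring. The alkyne has its triple bond between C1 and C2, with a methoxy group on C1 and hydrogen on C2. C1 joins the bromine-bearing carbon and C2 joins the hydrogen-bearing one. The product is a bicycle with C6 and C9 as its bridgeheads, linked by three bridges of two atoms each: N4-N3, N11-N8 and C1-C2. N4-N3 and N11-N8 rise to double bonds, C6-N4, C6-N11, N3-C9 and N8-C9 drop to single bonds, and C1-C2 is now a double bond. C6 now bears bromine, C1, N4 and N11, while C9 bears hydrogen, C2, N3 and N8.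

On geometries from B3LYP-D3(BJ)/def2-SVP throughout: electronic energies in the gas phase, with barriers from the separated molecules. From B3LYP/def2-SVP to B3LYP-D3(BJ)/def2-SVP this step's barrier goes from 18.2 kcal/mol to 9.7 kcal/mol: by -8.5 kcal/mol. The median move among 182 steps of its class computed alike is -9.1 kcal/mol; between -10.9 kcal/mol and -7.2 kcal/mol fall eight of ten moves: this step lies inside that span. What carries over to a next step computed alike is the barrier at B3LYP/def2-SVP plus the class's median, with an allowance of 1.9 kcal/mol, as an estimate of the barrier at B3LYP-D3(BJ)/def2-SVP: it held in eight of ten or more of these steps. If nothing is added, this step's barrier at B3LYP/def2-SVP is 8.5 kcal/mol off the one at B3LYP-D3(BJ)/def2-SVP; the sum comes to 9.1 kcal/mol with the median, 0.6 kcal/mol away: within the allowance. This step belongs to the 182 steps counted.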